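The groups on the reacting atoms can be read off the reaction as drawn: `Cl[C:6]#[N+:5][N-:8]c1ccccc1.CO[CH:3]=[CH2:7]>>CO[C@H:3]1[C:6](Cl)=[N:5][N:8](c2ccccc2)[CH2:7]1`.

As drawn, from left to right, this step is a 1,3-dipolar cycloaddition of a nitrile imine to an alkene.

What does the first molecule bring? In `Cl[C:6]#[N+:5][N-:8]c1ccccc1`, three atoms form a chain: C6, N5 and N8. C6 carries a chlorine atom and is triply bonded to N5. N5 bears the formal positive charge and is singly bonded to N8. N8 bears the formal negative charge and the phenyl group. The chain therefore has chlorine at one end and phenyl at the other.

What does the other molecule bring? In `CO[CH:3]=[CH2:7]`, methyl vinyl ether, a double bond joins C3 and C7. C3 carries one hydrogen and the methoxy group, attached through its oxygen. C7 is a methylene end with two hydrogens.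

Which bonds change? Two bonds form between the molecules. C6-C3 is a new bond between the chlorine-bearing end of the chain and the methoxy-bearing carbon. N8-C7 is a new bond between the phenyl-bearing nitrogen and the methylene end. C3-C7 drops to a single bond. C6-N5 drops to a double bond. Nothing leaves: every atom of both molecules stands in the product.

What is new in the product? `CO[C@@H:3]1[CH2:7][N:8](c2ccccc2)[N:5]=[C:6]1Cl` holds one new ring, through C3, C6, N5, N8 and C7. C6 is now a ring carbon that bears the chlorine and a double bond to N5. N8 is a ring nitrogen with the phenyl group. C3 is a ring carbon with the methoxy group and one hydrogen, drawn as a stereocentre. C7 is a ring methylene. The formal charges of the chain are gone.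

Counted from the separated molecules; in this class two molecules meet at the saddle point; all at B3LYP-D3(BJ)/def2-SVP in the gas phase, the geometries and harmonic frequencies too. Added here is the change in zero-point energy, the energy that a molecule's vibrations keep even at absolute zero. The barrier goes from 2.1 kcal/mol in electronic energy to 2.8 kcal/mol with zero-point energy: by +0.7 kcal/mol. 176 reactions of the class are counted: their median correction is +1.4 kcal/mol, and four of five run from +0.8 kcal/mol to +1.6 kcal/mol. Adding 1.4 kcal/mol to the electronic barrier of each of these reactions gave the one with zero-point energy to within 0.6 kcal/mol in at least four cases in five: the margin to keep. Here: 2.1 kcal/mol plus 1.4 kcal/mol makes 3.5 kcal/mol, against 2.8 kcal/mol computed: 0.7 kcal/mol apart, outside the margin.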